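As drawn in `O=c1o[cH:3][cH:5][cH:6][c:1]1C(F)(F)F.c1coc([C:8]#[CH:4])n1>>O=C1O[C@@H:3]2[CH:5]=[CH:6][C@@:1]1(C(F)(F)F)[CH:4]=[C:8]2c1ncco1`, a trifluoromethyl group stands on one reacting carbon of the pyrone, the ring oxygen stands on the other, and an oxazole ring stands on the inner carbon of the alkyne. The step drawn here, read from left to right, is a Diels-Alder reaction of a 2-pyrone with an alkyne. The pyrone is a six-membered ring of five carbons and one oxygen. Its carbonyl carbon is joined to the ring oxygen and to C1. C1 bears the trifluoromethyl group and no hydrogen, whereas C3 bears one hydrogen and the ring oxygen. C5 and C6 each bear one hydrogen and link C3 to C1 through the chain C3, C5, C6, C1. This chain is the diene of the ring: C1-C6 and C5-C3 are its double bonds, and C6-C5 is its single bond. The partner is a terminal alkyne with C4-C8 as its triple bond. C4 bears one hydrogen, and C8 bears the oxazole ring through the ring carbon that lies between oxygen and nitrogen. Two bonds form between the molecules: C1-C4 joins the terminal alkyne carbon to the carbon with the trifluoromethyl group, and C3-C8 joins the carbon with the oxazole ring to the carbon with the ring oxygen. In the pyrone, C1-C6 drops to a single bond, C5-C3 drops to a single bond, and C6-C5 rises to a double bond. C4-C8 is a double bond in the product. No bond breaks. The product has a new six-membered carbocycle through C1, C4, C8, C3, C5 and C6, bridged between C1 and C3 by the carbonyl carbon and the ring oxygen of the lactone. C1 now bears the trifluoromethyl group, the carbonyl carbon, C4 and C6; C3 bears its hydrogen, the ring oxygen, C5 and C8. Counted from the separated molecules; in this class two molecules meet at the saddle point; all at B3LYP-D3(BJ)/def2-SVP in the gas phase, the geometries and harmonic frequencies too. The energy that vibrations keep at absolute zero, the zero-point energy, differs between starting point and saddle point: that difference is added. This reaction's barrier: 13.5 kcal/mol in electronic energy, 14.2 kcal/mol with zero-point energy; the correction is +0.7 kcal/mol. 157 reactions of the class are counted: their median correction is +0.7 kcal/mol, and four of five run from +0.5 kcal/mol to +1.0 kcal/mol. For a further reaction of the class: its electronic barrier plus 0.7 kcal/mol, margin 0.3 kcal/mol: enough in at least four of five counted reactions. 13.5 kcal/mol plus 0.7 kcal/mol makes 14.2 kcal/mol; computed: 14.2 kcal/mol; the gap, 0.0 kcal/mol, lies inside the margin.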